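Start with the methyl member, `C[C:6](=O)[CH:7]1C[C:8](C)=[N:5][O:9]1>>C[C:6](=O)[C@@:8]1(C)C[CH-:7][O+:9]=[N:5]1`. The ring as drawn has five atoms. C7 sits next to the ring oxygen O9 and carries the acyl carbon C6. C8 carries a methyl group and is doubly bound to N5. In the step C7-C6 breaks and C6-C8 forms, and the acyl group ends up on C8, with a formal negative charge on C7 and a formal positive charge on O9. The hydrogen member, `C[C:8]1=[N:5][O:9][CH:7]([CH:6]=O)C1>>C[C@@:8]1([CH:6]=O)C[CH-:7][O+:9]=[N:5]1`, is the same skeleton with a formyl group in place of the acetyl group. The one change sits on C6 itself, the atom that gives up one bond and takes on another.

What would one expect from the structures? The forecaster pictured a bridged transition state in which the migrating carbon would be bound partly to both ring carbons. It reasoned that a methyl group on that carbon would feed in electron density and should leave the carbonyl carbon a poorer acceptor while it bridges. It also expected the methyl group to press against the ring and its substituents, where a hydrogen would add no such repulsion. The forecaster judged that both effects would be small and would point the same way, toward an easier shift for the formyl group.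

For the energies, what follows is electronic energy at ωB97M-V/def2-TZVP on geometries from B3LYP-D3(BJ)/def2-SVP in the gas phase wherever nothing else is named, with each barrier counted from the minimum at the reactant end of the path. On the order of the two barriers, the blind forecast that the hydrogen member would have the lower barrier holds: the barrier in electronic energy above the minimum at the reactant end of the path at ωB97M-V/def2-TZVP//B3LYP-D3(BJ)/def2-SVP in the gas phase for the methyl member, 66.3 kcal/mol, is higher than that for the hydrogen member, 63.2 kcal/mol. As a difference, the barrier in electronic energy above the minimum at the reactant end of the path at ωB97M-V/def2-TZVP//B3LYP-D3(BJ)/def2-SVP in the gas phase of the methyl member lies 3.1 kcal/mol above that of the hydrogen member. The blind forecast of 2.5 kcal/mol for the gap by which the hydrogen member would lie below the other, both barriers taken in electronic energy above the minimum at the reactant end of the path at ωB97M-V/def2-TZVP//B3LYP-D3(BJ)/def2-SVP in the gas phase, came out 0.6 kcal/mol too small, which counts as a hit.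

Now the two transition states. A word on the measure: bond orders are Wiberg bond orders in the IAO basis, at B3LYP-D3(BJ)/def2-SVP. The group that was changed stands on C6, and the bond to ask about is the new one to C8. There the share of its change in bond order that C6-C8 has made at the transition state of the methyl member, 58%, is smaller than the share of its change in bond order that C8-C6 has made at the transition state of the hydrogen member, 64%. For the bond that is given up and for the average, the two members are about the same in the mean share of their change in bond order that the two forming and breaking bonds have made and the share of its change in bond order that C7-C6 has made, all at the transition state. On how evenly the bonds change, the synchronicity at the transition state of the methyl member, 0.91, is smaller than that at the transition state of the hydrogen member, 0.97. As to the place on the path, the transition state is late in both members. At the end of the step, the reaction energy in electronic energy between the minima at the two ends of the path at ωB97M-V/def2-TZVP//B3LYP-D3(BJ)/def2-SVP in the gas phase for the hydrogen member, 49.8 kcal/mol, is lower than that for the methyl member, 51.8 kcal/mol.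

The geometry's own method has barriers as well. The methyl member shows a 61.7 kcal/mol barrier in electronic energy above the minimum at the reactant end of the path at B3LYP-D3(BJ)/def2-SVP in the gas phase for the methyl member. The hydrogen member shows a 59.4 kcal/mol barrier in electronic energy above the minimum at the reactant end of the path at B3LYP-D3(BJ)/def2-SVP in the gas phase for the hydrogen member.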